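`O=[C:6]1[CH2:8][C@@H:7](c2ccccc2F)[O:2]1>>O=[C:6]=[O:2].Fc1ccccc1[CH:7]=[CH2:8]`

`CCC[C@H:7]1[CH2:8][C:6](=O)[O:2]1>>CCC[CH:7]=[CH2:8].O=[C:6]=[O:2]`

Taken from left to right as drawn, each of the two reactions is a loss of carbon dioxide from a beta-lactone ([2+2] cycloreversion to an alkene).

One group separates the two reactions: the 2-fluorophenyl member has a 2-fluorophenyl ring on C7, and the propyl member has a propyl chain on that same atom. In the 2-fluorophenyl member, the fluorine stands on the ring carbon next to the one bonded to C7. Each left-hand side is one molecule, built on a four-membered ring. Going round that ring, O2 is bonded to C6, C6 to C8, C8 to C7 and C7 back to O2, and C6 also carries a carbonyl oxygen. Each right-hand side is two molecules: carbon dioxide, made up of C6, O2 and the carbonyl oxygen, and an alkene, made up of C7, C8 and the group. In both members C8-C6 breaks and C7-O2 breaks. The right-hand side has two double bonds that the left-hand side has not: C8-C7 rises to a double bond, and O2-C6 rises to a double bond. On the left-hand side the group is bonded directly to C7, itself an atom whose bonds change. On the right-hand side it stands on C7 again, now one end of the alkene double bond.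

The four numbers rest on the structures optimised at B3LYP-D3(BJ)/def2-SVP; right-hand side less left-hand side, taken between the separate, relaxed molecules of the two sides: that is either member's reaction energy; only the level changes; the reaction energies stay electronic and in the gas phase; two reaction energies within 1.0 kcal/mol of each other are too close to call; otherwise the more negative one is named as the lower. At B3LYP-D3(BJ)/def2-SVP the reaction energy of the 2-fluorophenyl member is -10.8 kcal/mol and that of the propyl member -6.9 kcal/mol; the 2-fluorophenyl member's reaction energy is the lower of the two, by 3.9 kcal/mol. Taken at B3LYP-D3(BJ)/def2-TZVP, the reaction energy is -16.0 kcal/mol in the 2-fluorophenyl member's case and -12.1 kcal/mol in the propyl member's: the 2-fluorophenyl member is lower in reaction energy by 3.9 kcal/mol. The difference, the propyl member's reaction energy less the 2-fluorophenyl member's, is itself a reaction energy: that of a formal exchange, the propyl member's reaction run forwards and the 2-fluorophenyl member's run backwards. The step from B3LYP-D3(BJ)/def2-SVP to B3LYP-D3(BJ)/def2-TZVP changes the reaction energy of the 2-fluorophenyl member by -5.2 kcal/mol and that of the propyl member by -5.2 kcal/mol; the difference is +3.9 kcal/mol both times: unchanged to the tenth. In this class, where 196 pairs of 106 reactions are counted, by size, reaction energies shift by 5.7 kcal/mol in the median and differences change by 0.3 kcal/mol; eight in ten differences change by no more than 0.6 kcal/mol; a lower member is named at B3LYP-D3(BJ)/def2-SVP in 140 pairs; at B3LYP-D3(BJ)/def2-TZVP that member stays lower in 133, gives way in none, and the call is too close in 7; this pair is one of the pairs counted for the class. For one more pair from the class, the difference at B3LYP-D3(BJ)/def2-TZVP can be put equal to the one at B3LYP-D3(BJ)/def2-SVP, a rule that is off by 0.6 kcal/mol or less eight times out of ten; of the 140 ranked pairs the ranking survives in 133; for a single reaction energy the median shift is 5.7 kcal/mol: at least twice a difference's 0.3 kcal/mol; the accuracy of either level is not what these counts test. In this pair the difference is the same to the tenth at both settings, within the rule's 0.6 kcal/mol; and the 2-fluorophenyl member keeps the lower reaction energy from B3LYP-D3(BJ)/def2-SVP to B3LYP-D3(BJ)/def2-TZVP.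

How often such an estimate holds was counted on some computed cases of the class; for further cases it may hold less often.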